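`c1coc([C@@:5]23[CH:10]=[CH:7][C@@H:3]([CH:1]=[CH:4]2)[CH2:8][CH2:9]3)c1>>c1coc(-[c:5]2[cH:10][cH:7][cH:3][cH:1][cH:4]2)c1.[CH2:8]=[CH2:9]`

`Fc1ccccc1[C@:5]12[CH:10]=[CH:7][C@H:3]([CH:1]=[CH:4]1)[CH2:8][CH2:9]2>>Fc1ccccc1-[c:5]1[cH:10][cH:7][cH:3][cH:1][cH:4]1.[CH2:8]=[CH2:9]`

The pair shown is made of two reactions of a single class: from left to right as drawn, a retro-Diels-Alder loss of an alkene from a bicyclooctadiene to an arene each time.

Shared by both reactions: the labelled carbon skeleton on the left-hand side and the ethene on the right-hand side. On the left, for the 2-furyl member and the 2-fluorophenyl member alike, there is one molecule. C5 and C3 are its bridgeheads, joined by three two-carbon bridges: C10-C7 and C1-C4 are drawn double, and the bridge of C9 and C8 is saturated. On the right there are two molecules: a benzene ring made of C5, C10, C7, C3, C1 and C4, which bears the group, and ethene, made of C8 and C9.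

Gone on the right: C5-C9 and C3-C8, the two bonds that tie the saturated bridge to the bridgeheads. C8-C9 rises to a double bond. C5-C10, C5-C4, C7-C3 and C3-C1 gain double-bond character as bonds of the benzene ring, and C10-C7 and C1-C4 are bonds of that ring on the right.

The one change is the group on C5. In the 2-furyl member it is a furan ring, bonded to C5 through the ring carbon next to the oxygen. In the 2-fluorophenyl member it is a benzene ring bonded to C5, with the fluorine on the ring carbon next to the point of attachment. On both sides the group sits directly on C5: on the left, on the bridgehead that holds C5-C9; on the right, on a carbon of the new benzene ring. C3, the other bridgehead, stands three ring bonds from C5.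

Structures are not part of the comparison: reactants and products are the gas-phase ones in both media; neither the kind of energy nor the level changes: each number is an electronic reaction energy at B3LYP-D3(BJ)/def2-SVP; either member's reaction energy is a difference between the separate, relaxed molecules of the two sides: right-hand side less left-hand side; which member has the lower, that is the more negative, reaction energy is said only for differences above 1.0 kcal/mol.

In the gas phase the 2-furyl member shows a reaction energy of -8.6 kcal/mol, the 2-fluorophenyl member one of -6.6 kcal/mol: a difference of 2.0 kcal/mol, and the 2-furyl member lies lower.

The 2-furyl member's reaction energy in a conductor-like polarizable continuum model of toluene amounts to -9.3 kcal/mol, the 2-fluorophenyl member's to -7.2 kcal/mol; the difference comes to 2.1 kcal/mol, and the lower value belongs to the 2-furyl member.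

The difference, the 2-fluorophenyl member's reaction energy less the 2-furyl member's, is what a formal exchange would cost or give: the 2-fluorophenyl member's reaction forwards together with the 2-furyl member's backwards.

The shifts from the gas phase to the conductor-like model of toluene are -0.7 kcal/mol (the 2-furyl member) and -0.6 kcal/mol (the 2-fluorophenyl member); the difference between the two changes by 0.1 kcal/mol, from +2.0 kcal/mol to +2.1 kcal/mol.

For 62 pairs from 62 reactions of the class, a pair's difference changes by a median of 0.1 kcal/mol, against 0.7 kcal/mol for a reaction energy alone, both as sizes; in eight pairs out of ten the change is 0.3 kcal/mol or less; ranking is possible in the gas phase for 26 pairs: in the conductor-like model of toluene the ranking comes out the same in 25, opposite in none, too close to call in 1; this pair is part of that count.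

Given a further pair from this class, estimate the difference in the conductor-like model of toluene by the one in the gas phase; eight times out of ten the two lie within 0.3 kcal/mol; in 25 of the 26 ranked pairs the lower member stays the same; for a single reaction energy the median shift is 0.7 kcal/mol, two times the difference's 0.1 kcal/mol or more; whether the continuum model is right in itself, these counts do not say.

Held against that rule, this pair's difference changes by 0.1 kcal/mol, within the rule's 0.3 kcal/mol; and the 2-furyl member keeps the lower reaction energy from the gas phase to the conductor-like model of toluene.

How often such an estimate holds was counted on some computed cases of the class; for further cases it may hold less often.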